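Which bonds have to be made, and which broken, in this reaction: `C[C:9]#[N+:2][N-:8]/[CH:5]=[N:3]/c1ccc(F)cc1>>C[c:9]1[n:2][n:8][cH:5][n:3]1-c1ccc(F)cc1`? The step drawn here, read from left to right, is a ring closure of an N-imidoyl nitrile imine to a 4H-1,2,4-triazole. One bond has to be made, C9-N3, and the drawing breaks none outright. What does the reactant offer for that? It is one open chain, and five atoms of it matter: C9, N2, N8, C5 and N3, in that sequence. C9 bears the methyl group and is joined to N2 by a triple bond. N2 carries a formal positive charge, and its neighbour N8 carries a formal negative charge. N8 is singly bonded to C5, which bears one hydrogen, and C5 is joined to N3 by a double bond. N3 bears the para-fluorophenyl group. Where does the new bond go? It joins the two ends of that chain: C9-N3 closes a five-membered ring. In a Kekulé drawing of the product, C9-N2 drops to a double bond, N8-C5 rises to a double bond, and C5-N3 drops to a single bond. The two formal charges are gone. C9 now bears its methyl group on the ring, and N3 holds the para-fluorophenyl group as a ring nitrogen with three single bonds.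

In the steps of this class one molecule passes through the saddle point; either barrier is a height above the reactant at its lowest located minimum; energies, harmonic frequencies and geometries are from B3LYP-D3(BJ)/def2-SVP, the gas ideal, 1 atm, 298.15 K. A free energy of activation holds more than the electronic barrier: the changes in zero-point energy and thermal enthalpy, and the entropy change times minus the temperature. This step's barrier is 6.2 kcal/mol in electronic energy and 6.7 kcal/mol in free energy: a correction of +0.5 kcal/mol. By itself the entropy term is +1.6 kcal/mol: on one molecule's way to the saddle point, translation and nearly all rotation stay as they were. In the 65 steps counted for this class the median correction is +0.6 kcal/mol, four in five from 0.0 kcal/mol to +1.2 kcal/mol; this step's correction lies inside that range. The rule to carry over: electronic barrier plus 0.6 kcal/mol gives the barrier in free energy, within 0.6 kcal/mol for at least four in five counted steps. 6.2 kcal/mol plus 0.6 kcal/mol makes 6.8 kcal/mol; computed: 6.7 kcal/mol; the gap, 0.1 kcal/mol, lies inside the margin.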